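I start where the forecaster started. It had the structures, the bonds that change, the level, the medium and the question. It had no number from the calculation. So I read the drawing the same way.

Partner A is `C=[CH2:9]`, which bears H9 and C9, and partner B is `NO[C:5](N)=[O:3]`, which bears O3 and C5. The two carbons of partner A are joined by a double bond, and C9 is one of them. C5 is the carbonyl carbon of partner B, and O3 is its carbonyl oxygen. C5 also carries an amino group and an aminooxy group. Two bonds form: C5-C9 and O3-H9. One breaks: C9-H9. C5-O3 drops to a single bond. At the transition state the reacting atoms form a ring of four atoms: C5, C9, H9 and O3. That settles the bookkeeping, and I go on.

Now its reasoning, in brief. The forecaster reasoned, mistakenly, that H9 would have to pass between two atoms that were bonding to each other; in fact H9 passes from C9 to O3 while C9 bonds to C5. It thought that this ring of four atoms would make the transfer expensive. It expected the path of that hydrogen to be far from linear. It judged C9-H9 to be a strong vinylic bond with a hydrogen of no acidity. The forecaster thought that the two groups on C5 would feed lone-pair density into the carbonyl. It reasoned that this would make C5 a poor electrophile. The forecaster reasoned that the donation would help O3 receive H9 but hinder the formation of C5-C9. The forecaster concluded that neither partner would offer the usual help. The forecaster guessed a figure for the barrier from these costs. It pictured C9-H9 stretched well past its normal length at the saddle point, with H9 already close to O3. The forecaster assumed that C5-C9 would still be long there. It guessed a length for each of these two bonds. The forecaster concluded that the transition state would be central.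

I leave the forecast there and turn to the calculated numbers. How high is the climb? Energies are given in electronic energy at ωB97M-V/def2-TZVP//B3LYP-D3(BJ)/def2-SVP in the gas phase, unless something else is named, and a barrier is counted from the complex of the two partners. With the saddle point and the minima on both sides kept as optimised at B3LYP-D3(BJ)/def2-SVP, the barrier in electronic energy above the complex of the two partners in the gas phase comes to 74.5 kcal/mol at B3LYP-D3(BJ)/def2-SVP, 76.8 kcal/mol at M06-2X/def2-TZVP and 76.5 kcal/mol at ωB97M-V/def2-TZVP. The blind forecast of 70.0 kcal/mol for the barrier in electronic energy above the complex of the two partners at ωB97M-V/def2-TZVP//B3LYP-D3(BJ)/def2-SVP in the gas phase came out 6.5 kcal/mol too low.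

Where does the energy sit? I look at the two partners as distorted at the saddle point. The electronic distortion energy of partner A at B3LYP-D3(BJ)/def2-SVP in the gas phase, 56.9 kcal/mol, is larger than that of partner B, 18.5 kcal/mol. For the contact between them I read an electronic interaction energy of -4.8 kcal/mol between the two distorted partners at the transition state at B3LYP-D3(BJ)/def2-SVP in the gas phase. I stay with energy a moment longer. The step closes with a 14.3 kcal/mol reaction energy in electronic energy between the minima at the two ends of the path at ωB97M-V/def2-TZVP//B3LYP-D3(BJ)/def2-SVP in the gas phase.

Now the geometry of the saddle point. Three distances matter here, and I take them one at a time. The optimised structure has a C5-C9 distance of 2.29 Å at the transition state. The forecast of 2.05 Å for C5-C9 came out 0.24 Å too short. I note a C5-C9 distance of 1.52 Å at the product end of the path as the yardstick for that bond.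

The breaking bond is next. It begins with a C9-H9 distance of 1.09 Å at the reactant end of the path and stands at a C9-H9 distance of 1.65 Å at the transition state. The forecast of 1.45 Å for C9-H9 came out 0.20 Å too short. On the oxygen side I find an O3-H9 distance of 1.10 Å and an O3-H9 distance of 0.97 Å at the product end of the path.

Distances are done, and I turn to electrons. By bond order is meant the Wiberg bond order in the IAO basis, by charge the IAO charge, at B3LYP-D3(BJ)/def2-SVP. Which way does charge move between the partners? Partner A has taken up 0.16 e of charge at the transition state. The orbitals come next. The gap from the HOMO of partner B to the LUMO of partner A at B3LYP-D3(BJ)/def2-SVP, 7.4 eV, is smaller than the gap from the HOMO of partner A to the LUMO of partner B at B3LYP-D3(BJ)/def2-SVP, 8.4 eV. I want the atoms too. The migrating hydrogen shows 0.15 e on H9 at the reactant end of the path and 0.33 e on H9 at the transition state. The carbon it leaves shows -0.27 e on C9 at the reactant end of the path and -0.48 e on C9 at the transition state.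

How far has each bond come? The saddle point has C5-C9 with a bond order of 0.23, O3-H9 with a bond order of 0.51 and C9-H9 with a bond order of 0.26. Beside them stands C5-O3 with a bond order of 1.16. I convert these into progress, one bond at a time. C5-C9 has made 24% of its change in bond order. O3-H9 has made 60% of its change in bond order. C9-H9 has made 73% of its change in bond order. The three forming and breaking bonds have made 52% of their change in bond order on average. The blind forecast that the transition state would be central holds: the saddle point is central.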